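`OC(O)C[CH2:3][N+:1]#[C-:7]`

What has to be made and what has to be broken between C3, N1 and C7 in `OC(O)C[CH2:3][N+:1]#[C-:7]>>OC(O)C[CH2:3][C:7]#[N:1]`? In this step a carbon-carbon bond forms and a carbon-nitrogen bond breaks; the steps of its class, steps that start from one molecule, taken from a public data set and computed anew, all share this pattern of bonds between the same elements. Membership goes by the changing bonds and by which of them share an atom, not by what else the molecule bears; the largest member has 10 non-hydrogen atoms. Start with the reactant, `[C-:7]#[N+:1][CH2:3]CC(O)O`, and read it from the left. You see a terminal carbon, C7, joined by a triple bond to N1. What do the formal charges say? C7 carries the negative charge and N1 the positive one. That is an isocyanide group, attached to the chain through its nitrogen. Which carbon holds it? N1 sits on C3, a methylene carbon that bears two hydrogens. Where does the chain lead from there? C3 is joined to a second methylene carbon, and that one to a carbon bearing two hydroxyl groups and one hydrogen, a geminal diol end. Now, what is new in the product, `[N:1]#[C:7][CH2:3]CC(O)O`? The bond C3-C7 forms and C3-N1 breaks, and you will notice that C3 stands in both. C7 now bears C3 and N1, N1 bears C7 alone at the end of the molecule, and neither atom shows a formal charge. You are looking at a nitrile, with its cyano group on C3. The geometries come from B3LYP-D3(BJ)/def2-SVP; the barriers, electronic energies in the gas phase, count from the minimum at the reactant end of the path. This step's barrier reads 39.3 kcal/mol at M06-2X/def2-TZVP and 38.0 kcal/mol at ωB97M-V/def2-TZVP, a move by -1.3 kcal/mol. That move has a median of -0.4 kcal/mol in its class (155 steps computed alike) and runs from -1.3 kcal/mol to +1.2 kcal/mol in eight of ten: this step lies at the lower edge of that span. In the median the class hardly moves, by -0.4 kcal/mol: what matters is the allowance; for a next step computed alike expect the barrier at ωB97M-V/def2-TZVP within 1.6 kcal/mol of its barrier at M06-2X/def2-TZVP plus the class's median: of the steps counted, eight of ten or more bear that out. This step's own barriers, 39.3 kcal/mol at M06-2X/def2-TZVP and 38.0 kcal/mol at ωB97M-V/def2-TZVP, differ by 1.3 kcal/mol; the class's median added gives a sum of 38.9 kcal/mol, 0.9 kcal/mol away: within the allowance. This step is one of the 155 steps counted.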